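In `O=[C:5]1[CH2:9][C:7](c2ccccn2)=[C:2](Cl)[CH2:4][O:8]1>>O=[C:5]=[O:8].Cl[C:2]([C:7](c1ccccn1)=[CH2:9])=[CH2:4]` two bonds have to break, C9-C5 and C4-O8, and no new bond forms between atoms that were unbonded. Both lie in the ring of the reactant `O=[C:5]1[CH2:9][C:7](c2ccccn2)=[C:2](Cl)[CH2:4][O:8]1`, a six-membered cyclic ester whose ring runs C5, C9, C7, C2, C4, O8. C5 is the carbonyl carbon: it carries the exocyclic oxygen and is bonded to the ring oxygen O8 and to the methylene carbon C9. O8 is also bonded to the second methylene carbon, C4. The remaining ring atoms, C7 and C2, share the one carbon-carbon double bond of the ring. C7 bears a six-membered nitrogen heterocycle, attached through the carbon next to nitrogen, and C2 bears the chlorine.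

Cutting C9-C5 and C4-O8 splits the ring into two fragments. One is C5 with its two oxygens: O8-C5 rises to a double bond, and this fragment leaves as carbon dioxide, `O=C=O`. The other is the four-carbon chain C4, C2, C7, C9. In this chain C9-C7 rises to a double bond, C2-C4 rises to a double bond, and C7-C2 drops to a single bond. The result is the diene `[CH2:4]=[C:2](Cl)[C:7](=[CH2:9])c1ccccn1`, with a methylene end at C4, another at C9, the chlorine on C2 and the heterocycle on C7. The carbon-chlorine bond and the heterocycle stand unchanged on both sides of the arrow. What remains is the height of the saddle point that links the reactant to the two products.

No structure was relaxed in a solvent: each number there rests on single points at the gas-phase geometries and is set against the gas phase; energies are electronic, at B3LYP-D3(BJ)/def2-SVP, the barrier counted from the minimum at the reactant end of the path; 0.5 kcal/mol or less counts as about the same. The calculation gives a barrier of 39.2 kcal/mol in the gas phase for this loss of carbon dioxide. Acetonitrile lowers the barrier by 1.4 kcal/mol in the conductor-like model and lowers it by 0.8 kcal/mol in SMD. Toluene lowers the barrier by 0.7 kcal/mol in the conductor-like model and lowers it by 0.1 kcal/mol in SMD: the second counts as about the same as in the gas phase. Acetonitrile leaves the barrier 0.7 kcal/mol below where toluene leaves it, both in the conductor-like model. By charge is meant the IAO charge. The labelled atoms are C5, C9, C7, C2, C4 and O8 of the ring as drawn, where C9-C5 and C4-O8 break, O8-C5, C9-C7 and C2-C4 rise to double bonds, and C7-C2 drops to a single bond. Signs aside, the labelled atoms bear 0.25 e more charge at the transition state than at the reactant end of the path. Of every 100 steps computed alike whose labelled atoms bear over 0.10 e more charge, signs aside, at the transition state, acetonitrile in the conductor-like model lowers the barrier in 64, leaves it about the same in 20 and raises it in 16: this step is one of the 64 with the lower barrier; in SMD acetonitrile lowers this step's barrier.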